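How far off was a forecast made from the drawn structures alone, and in which direction, for the step I am about to draw?

Let us start with what the forecaster had in front of it. It could see the structures, the bonds that change, the level and the medium. It could see no number of the calculation, neither an energy nor a distance. Here is the step it looked at: `C[C:4](=[O:10])[CH:1]=[C:9]=[O:3].C1CC1[C:7]#[CH:2]>>C[c:4]1[o:10][cH:2][c:7](C2CC2)[c:9](=[O:3])[cH:1]1`. As drawn, from left to right, this step is a [4+2] cycloaddition of an alpha-oxoketene with an alkyne to a 4H-pyran-4-one. Partner A is `C[C:4](=[O:10])[CH:1]=[C:9]=[O:3]`, which bears C1, O3, C4, C9 and O10, and partner B is `[CH:2]#[C:7]C1CC1`, which bears C2 and C7.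

Read the drawing slowly. In partner A, C1 sits between C4 and C9. C4 bears the methyl group and O10, and C9 bears O3. In partner B, C7 carries the cyclopropyl ring and C2 carries the terminal hydrogen. The two bonds that form are C9-C7 and O10-C2, and each of them links one partner to the other. The product has a six-membered ring.

The forecaster pictured the four atoms from O10 to C9 meeting the two alkyne carbons in a single step. It reasoned that C9 would be the strongly electrophilic site and the alkyne pi system the nucleophile. The forecaster concluded that C9-C7 should be the shorter new bond at the saddle point, and that O10-C2 should be clearly longer. The forecaster argued that an alkyne would be a poorer partner than an alkene because its linear triple bond would have to bend. The forecaster reasoned that the reactivity of partner A would work against this, and the barrier should come from the balance of the two. The forecaster thought that both new bonds would still be long and the alkyne only partly bent, and it concluded that the transition state would sit in the central region.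

Now to the calculation. The path runs in one stage. Its saddle point has a single imaginary frequency of 398i cm-1.

Take the carbon-carbon bond, with C9-C7 measuring 2.17 Å at the transition state. The forecast of 2.05 Å for C9-C7 was 0.12 Å too short, which counts as a hit. The carbon-oxygen bond comes next, with O10-C2 measuring 2.17 Å. The forecast of 2.35 Å for O10-C2 was 0.18 Å too long. At the other end of the path, the new ring has C9-C7 measuring 1.48 Å at the product end of the path and O10-C2 measuring 1.36 Å.

To see how far the bonds have come, we need one convention: the bond orders are of Wiberg's kind, in the IAO basis and the charges are IAO charges, at B3LYP-D3(BJ)/def2-SVP. Back at the transition state, the new links show a C9-C7 bond order of 0.29 at the transition state and an O10-C2 bond order of 0.20. The chain of partner A shows a C4-C1 bond order of 1.21 and a C1-C9 bond order of 1.46, and the alkyne unit shows a C2-C7 bond order of 2.45. C9-C7 has made 28% of its change in bond order, and O10-C2 has made 18% of its change in bond order. On average the two forming bonds stand at 23% of their change in bond order. The two bonds also come with a synchronicity of 0.78 at the transition state. The blind forecast that the transition state would be central does not hold: this is an early transition state.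

Now the separate partners and their orbitals. Partner A has the HOMO of partner A at -7.1 eV at B3LYP-D3(BJ)/def2-SVP and the LUMO of partner A at -1.7 eV at B3LYP-D3(BJ)/def2-SVP. Partner B has the HOMO of partner B at -6.8 eV at B3LYP-D3(BJ)/def2-SVP and the LUMO of partner B at 0.9 eV at B3LYP-D3(BJ)/def2-SVP. The gap from the HOMO of partner B to the LUMO of partner A at B3LYP-D3(BJ)/def2-SVP, 5.2 eV, is smaller than the gap from the HOMO of partner A to the LUMO of partner B at B3LYP-D3(BJ)/def2-SVP, 8.0 eV.

That leaves the energy. Barriers are counted from the complex of the two partners; unless something else is named they are given in electronic energy, in the gas phase, at B3LYP-D3(BJ)/def2-TZVP//B3LYP-D3(BJ)/def2-SVP. The step as a whole comes with a -50.3 kcal/mol reaction energy in electronic energy between the minima at the two ends of the path at B3LYP-D3(BJ)/def2-TZVP//B3LYP-D3(BJ)/def2-SVP in the gas phase. For the height of the climb, on the geometries optimised at B3LYP-D3(BJ)/def2-SVP, the saddle point's and those of the minima on both sides, the barrier in electronic energy above the complex of the two partners in the gas phase comes to 21.9 kcal/mol at B3LYP-D3(BJ)/def2-SVP, 20.8 kcal/mol at B3LYP-D3(BJ)/6-31G(d), 28.3 kcal/mol at ωB97M-V/def2-TZVP, 26.7 kcal/mol at ωB97X-D/def2-SVP and 24.1 kcal/mol at B3LYP-D3(BJ)/def2-TZVP. The blind forecast of 22.0 kcal/mol for the barrier in electronic energy above the complex of the two partners at B3LYP-D3(BJ)/def2-TZVP//B3LYP-D3(BJ)/def2-SVP in the gas phase was 2.1 kcal/mol too low.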